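Ethyl, methyl and bromine are the groups that sit on or next to the reacting atoms in `CC[C:9]#[N+:7][CH2-:2].C[C:3]#[C:6]Br>>CC[C:9]1=[N:7][CH2:2][C:6](Br)=[C:3]1C`. The step drawn here, read from left to right, is a 1,3-dipolar cycloaddition of a nitrile ylide to an alkyne.

The ylide, `CC[C:9]#[N+:7][CH2-:2]`, reacts at C2 and C9, with N7 standing between them. C2 is a bare methylene end: it has two hydrogens and a formal negative charge, and its one bond to a heavy atom goes to N7. N7 carries the formal positive charge and is tied to C9 by a triple bond. C9 holds the ethyl group, the one substituent on the ylide, and the two reacting ends of this molecule therefore differ. The alkyne, `C[C:3]#[C:6]Br`, is unsymmetrical as well. C3 carries the methyl group, C6 carries the bromine, and these two carbons share the triple bond. Neither alkyne carbon has a hydrogen.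

Two bonds form, and each joins an end of the ylide to an end of the alkyne. C9-C3 links the ethyl-bearing carbon to the methyl-bearing carbon, and C2-C6 links the methylene end to the bromine-bearing carbon. C3-C6, a triple bond in the alkyne, is a double bond in the product. The product, `CCC1=NCC(Br)=C1C`, has one new five-membered ring, made of four carbons and one nitrogen. Methyl and bromine stand on its carbon-carbon double bond, the ethyl group stands on its carbon-nitrogen double bond, and the formal charges are gone.

Barriers from the separated molecules, in electronic energy, in the gas phase, on geometries optimised at B3LYP-D3(BJ)/def2-SVP. -6.2 kcal/mol: by so much this step's barrier moves from B3LYP/def2-SVP, 12.4 kcal/mol, to B3LYP-D3(BJ)/def2-SVP, 6.2 kcal/mol. The class's own record, 31 steps computed alike: a median move of -6.4 kcal/mol, eight of ten from -11.5 kcal/mol to -5.6 kcal/mol: this step lies inside that span. The barrier at B3LYP/def2-SVP with the class's median added came within 5.1 kcal/mol of the barrier at B3LYP-D3(BJ)/def2-SVP in eight of ten or more of these steps: allow for as much on a next step of the class. For this step too the sum came within the allowance: 6.0 kcal/mol, 0.2 kcal/mol from its barrier at B3LYP-D3(BJ)/def2-SVP; taken as it is, the barrier at B3LYP/def2-SVP misses that at B3LYP-D3(BJ)/def2-SVP by 6.2 kcal/mol; this step is itself among the 31 steps counted.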